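Start with the drawing and read off which groups sit on and next to the reacting atoms: `C[O:7][C:5][CH2:3]C1CCC1>>C[O:7]/[CH:5]=[CH:3]/C1CCC1`. As drawn, from left to right, this step is a 1,2-shift of hydrogen in a singlet carbene.

What is the reactant, then? Begin at C5, the carbene carbon of `C[O:7][C:5][CH2:3]C1CCC1`. It has two neighbours as drawn, the methoxy oxygen O7 and the methylene carbon C3, and it bears no hydrogen. And what sits next door? C3 carries two hydrogens, one of them named H3, and a cyclobutyl group. Look at that substituent on its own: a saturated ring of four carbons, joined to the chain through one ring carbon. At the far end of the molecule, a methyl group sits on O7. Count the atoms on each side of the arrow and you find the same atoms in both: nothing enters and nothing leaves, and one molecule gives one molecule.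

Which bonds change? Keep your eye on H3. The H3-C3 bond breaks and the H3-C5 bond forms: this hydrogen travels from C3 to its neighbour C5. C3-C5, a single bond in the reactant, rises to a double bond. O7 is joined to C5 by a single line on both sides of the arrow, and the ring is drawn alike on both sides.

What do you have at the end? The product `C[O:7]/[CH:5]=[CH:3]/C1CCC1` is an enol ether with one new carbon-carbon double bond: C5 now bears O7 and the former H3, C3 bears its remaining hydrogen and the cyclobutyl group, and the drawing puts the methoxy group and the cyclobutyl group trans across that double bond.

Geometries from B3LYP-D3(BJ)/def2-SVP; on them electronic energies in the gas phase, barriers from the reactant at its lowest located minimum. 20.7 kcal/mol at B3LYP-D3(BJ)/def2-SVP, 21.6 kcal/mol at B3LYP-D3(BJ)/def2-TZVP: this step's barrier moves by +0.9 kcal/mol between the two. Of its class 117 steps are computed alike: for them that move has a median of +1.0 kcal/mol, and eight of ten lie between +0.3 kcal/mol and +1.8 kcal/mol: this step lies inside that span. What to allow for on a next step of this class computed alike: 0.8 kcal/mol around the barrier at B3LYP-D3(BJ)/def2-SVP with the class's median added, as in eight of ten or more of these steps. On this step itself 20.7 kcal/mol with the median added gives 21.7 kcal/mol, 0.1 kcal/mol from the 21.6 kcal/mol at B3LYP-D3(BJ)/def2-TZVP: within that allowance; with nothing added the two barriers lie 0.9 kcal/mol apart; this step is one of the 117 steps counted.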